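At the transition state the reacting atoms form a ring of five, and the reaction as drawn shows which atoms they are: `c1csc([C:5]#[N+:6][O-:1])c1.C[C:9]([N+](=O)[O-])=[CH2:4]>>C[C@:9]1([N+](=O)[O-])[C:5](c2cccs2)=[N:6][O:1][CH2:4]1`. In the left-hand molecule C5 is bonded to N6 and N6 to O1, and C5 also carries the sulfur-containing ring. In the right-hand molecule C9 carries the nitro group and a methyl group, and a double bond joins it to C4. As drawn, from left to right, this step is a 1,3-dipolar cycloaddition of a nitrile oxide to an alkene. The new bonds are C5-C9 and O1-C4, C9-C4 drops to a single bond, and C5-N6 drops from a triple to a double bond. The product holds all five atoms in one ring.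

What has to be known before anyone quotes a barrier for this saddle point? Which kind of energy is meant, and counted from where? How far does the number move when either choice changes?

The convention comes before any value: the level is ωB97M-V/def2-TZVP//B3LYP-D3(BJ)/def2-SVP in the gas phase, the energies are given in electronic energy and a barrier is counted from the separated molecules, unless something else is named. Under that convention the calculation arrives at a barrier that comes to 10.0 kcal/mol above the separated molecules, in electronic energy at ωB97M-V/def2-TZVP//B3LYP-D3(BJ)/def2-SVP in the gas phase.

Does the vibrational zero point change the answer? The computed value is a barrier that comes to 10.9 kcal/mol above the separated molecules, in electronic energy with zero-point energy at ωB97M-V/def2-TZVP//B3LYP-D3(BJ)/def2-SVP in the gas phase. What about enthalpy? Here the calculation shows a barrier that comes to 10.4 kcal/mol above the separated molecules, in enthalpy at ωB97M-V/def2-TZVP//B3LYP-D3(BJ)/def2-SVP in the gas phase.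

The free energy of activation is the free-energy difference between the transition state and the reactants in their standard state, the quantity that enters the rate of a step. For this saddle point the free energy brings a barrier that comes to 24.4 kcal/mol above the separated molecules, in free energy (harmonic, 1 atm) at ωB97M-V/def2-TZVP//B3LYP-D3(BJ)/def2-SVP in the gas phase. How much depends on the handling of the low modes? The other treatment brings a barrier that comes to 24.9 kcal/mol above the separated molecules, in free energy (low modes after Grimme, 1 atm) at ωB97M-V/def2-TZVP//B3LYP-D3(BJ)/def2-SVP in the gas phase.

Which standard state is meant? On the other standard state, the harmonic treatment shows a barrier that comes to 22.5 kcal/mol above the separated molecules, in free energy (harmonic, 1 M) at ωB97M-V/def2-TZVP//B3LYP-D3(BJ)/def2-SVP in the gas phase. The low-mode treatment on that standard state shows a barrier that comes to 23.0 kcal/mol above the separated molecules, in free energy (low modes after Grimme, 1 M) at ωB97M-V/def2-TZVP//B3LYP-D3(BJ)/def2-SVP in the gas phase.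

One question remains open: where does the count start? The calculation also reports a barrier that comes to 16.6 kcal/mol above the complex of the two partners, in electronic energy at ωB97M-V/def2-TZVP//B3LYP-D3(BJ)/def2-SVP in the gas phase. The free energy from the same complex comes out as a barrier that comes to 19.9 kcal/mol above the complex of the two partners, in free energy (harmonic, 1 M) at ωB97M-V/def2-TZVP//B3LYP-D3(BJ)/def2-SVP in the gas phase.

Where does the step lead? The geometry level shows a reaction energy of -31.0 kcal/mol between the minima at the two ends of the path, in electronic energy at B3LYP-D3(BJ)/def2-SVP in the gas phase. The path ends with a reaction energy of -40.2 kcal/mol between the minima at the two ends of the path, in electronic energy at ωB97M-V/def2-TZVP//B3LYP-D3(BJ)/def2-SVP in the gas phase.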